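`Fc1ccc([C:5]#[N+:1][CH2-:4])cc1.c1coc([C:8]#[N:7])n1>>Fc1ccc([C:5]2=[N:1][CH2:4][N:7]=[C:8]2c2ncco2)cc1`

`Fc1ccc([C:5]#[N+:1][CH2-:4])cc1.COC[C:8]#[N:7]>>COC[C:8]1=[N:7][CH2:4][N:1]=[C:5]1c1ccc(F)cc1`

One class holds both reactions shown: taken from left to right as drawn, either one is a 1,3-dipolar cycloaddition of a nitrile ylide to a cyano group.

One group is swapped between the two reactions, and it stands on C8: an oxazol-2-yl group in the oxazol-2-yl member, a methoxymethyl group in the methoxymethyl member. Left-hand side of each: two molecules. One is the nitrile ylide, the same in both, with a fluorophenyl group on C5, then N1, then the methylene end C4. The other carries the cyano group, C8 bonded to N7, with the swapped group on C8. Right-hand side of each: one molecule, holding a five-membered ring. Going round it: C5, N1, C4, N7, C8, back to C5.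

Two bonds form in both reactions: C5-C8 and C4-N7. Nothing is cut: every pair of atoms bonded on the left is still bonded on the right. C8-N7 and C5-N1 are triple on the left and double on the right.

Where the swapped group sits: directly on C8, one of the atoms whose bonds change, on both sides. In the oxazol-2-yl member, the oxazole carbon between that ring's oxygen and nitrogen is the atom bonded to C8. In the methoxymethyl member, it is the methylene carbon, with the oxygen and the methyl group beyond it. On the right, C8 is the ring atom bonded to C5 and N7, so the group stands on the new ring, next to both.

The same structures, optimised at B3LYP-D3(BJ)/def2-SVP, are used for both kinds of energy, and the harmonic frequencies come from that level; what is compared throughout is the reaction energy at B3LYP-D3(BJ)/def2-SVP in the gas phase; reaction energies are ranked with their signs, the more negative being the lower, and not ranked at 1.0 kcal/mol or less apart; either member's reaction energy is a difference between the separate, relaxed molecules of the two sides: right-hand side less left-hand side; free energy is meant at 298.15 K, with each molecule as an ideal gas at 1 atm; two molecules end as one in both reactions: translation and rotation are given up for vibration, a loss of entropy that the free energy counts and the electronic energy does not.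

For the reaction energy in electronic energy the calculation returns -65.6 kcal/mol for the oxazol-2-yl member and -64.4 kcal/mol for the methoxymethyl member: the oxazol-2-yl member is lower in reaction energy by 1.2 kcal/mol.

The reaction energies in free energy are -47.0 kcal/mol (the oxazol-2-yl member) and -44.8 kcal/mol (the methoxymethyl member); the oxazol-2-yl member's reaction energy is the lower of the two, by 2.2 kcal/mol.

On paper, the methoxymethyl member's reaction forwards and the oxazol-2-yl member's backwards add up to an exchange, whose energy is the methoxymethyl member's reaction energy less the oxazol-2-yl member's.

Between electronic energy and free energy the shifts in reaction energy are +18.6 kcal/mol for the oxazol-2-yl member, +19.6 kcal/mol for the methoxymethyl member; the difference reads +1.2 kcal/mol in electronic energy and +2.2 kcal/mol in free energy and so changes by 1.0 kcal/mol.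

From 30 reactions of this class 38 pairs were formed and counted: by size, reaction energies shift by 18.7 kcal/mol in the median and differences change by 0.7 kcal/mol; eight in ten differences change by no more than 1.4 kcal/mol; a lower member can be named in electronic energy in 27 pairs: in free energy the same member is lower in 24, the other in 1, and the call is too close in 2; this pair was itself counted.

On a further pair from this class, take the difference as it stands in electronic energy and use that value in free energy: eight pairs out of ten stay within 1.4 kcal/mol; the ranking is kept in 24 of 27 ranked pairs; one reaction energy alone shifts by 18.7 kcal/mol in the median, at least double the 0.7 kcal/mol of a difference; what is measured is the change of the kind of energy, not the error of the harmonic treatment.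

In this pair the difference changes by 1.0 kcal/mol, within the rule's 1.4 kcal/mol; the oxazol-2-yl member stays the lower member, in electronic energy and in free energy.

How often such an estimate holds was counted on some computed cases of the class; for further cases it may hold less often.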